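Which bonds have to be made and which broken in `C[C:7](C)=[C:8]=O.c1csc([C:6]#[CH:4])c1>>C[C:7]1(C)[C:8](=O)[C:6](c2cccs2)=[CH:4]1`?

The step drawn here, read from left to right, is a [2+2] cycloaddition of a ketene with an alkyne to a cyclobutenone.

Two bonds form, C7-C4 and C8-C6. No bond breaks outright. C7-C8 drops to a single bond, and C6-C4, a triple bond in the alkyne, stands as a double bond in the product.

What carries these atoms? The ketene is dimethylketene, a chain of C7, C8 and oxygen joined by two double bonds. C7 stands at the carbon end of that chain and bears two methyl groups. C8 is the middle atom, bonded to C7 and to oxygen and to nothing else.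

The alkyne is ethynylthiophene, with a terminal triple bond. Its two carbons carry different groups as drawn: C4 bears a hydrogen, and C6 bears the thiophene ring, attached through the ring carbon next to sulfur.

Which end of the alkyne meets which atom of the ketene? In the reaction as drawn, the hydrogen-bearing C4 bonds to the dimethyl carbon C7, and the thiophene-bearing C6 bonds to the middle carbon C8.

What is new in the product? It holds a four-membered ring of C7, C8, C6 and C4. C8 is now a ring carbonyl carbon that keeps its oxygen. C7 is a saturated ring carbon with its two methyl groups. C6 and C4 form the ring's alkene, with the thiophene ring on C6 and the hydrogen on C4.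

The geometries come from B3LYP-D3(BJ)/def2-SVP; the barriers, electronic energies in the gas phase, count from the separated molecules.

The barrier of this step: 22.9 kcal/mol at B3LYP-D3(BJ)/def2-SVP; 29.1 kcal/mol at ωB97M-V/def2-TZVP; the move, +6.2 kcal/mol.

For that change the class's median is +6.7 kcal/mol over 51 steps computed alike; eight of ten lie between +5.7 kcal/mol and +7.8 kcal/mol; this step lies inside that span.

The barrier at B3LYP-D3(BJ)/def2-SVP with the class's median added came within 1.1 kcal/mol of the barrier at ωB97M-V/def2-TZVP in eight of ten or more of these steps: allow for as much on a next step of the class.

For this step too the sum came within the allowance: 29.6 kcal/mol, 0.5 kcal/mol from its barrier at ωB97M-V/def2-TZVP; without the median added the miss is 6.2 kcal/mol; this step is itself among the 51 steps counted.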